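What happens to this ester when it splits into an acid and an alkene, and how high is the barrier of that step?

Start from the reaction as drawn: `Cc1ccc([C@@H:7]([O:1][C:2](C)=[O:8])[CH3:6])cc1>>C[C:2]([OH:8])=[O:1].Cc1ccc([CH:7]=[CH2:6])cc1`. As drawn, from left to right, this step is an ester pyrolysis (syn elimination of an acid from a carboxylic or carbonic ester).

Take the left side, the ester `C[C:2](=[O:8])[O:1][C@@H:7]([CH3:6])c1ccc(C)cc1`, group by group. It is an acetate. C2 is its carbonyl carbon: it carries a methyl group, a double bond to O8 and a single bond to O1. O1 links C2 to C7. C7 is a benzylic carbon and, as drawn, a stereocentre: it carries one hydrogen, a benzene ring, O1 and C6. That ring has a methyl group para to C7, and neither the ring nor this methyl group takes part in any bond change. C6 is a methyl carbon bonded to C7, with three hydrogens, and H6 is one of them.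

Now trace the chain O8, C2, O1, C7, C6, H6, which runs from the carbonyl oxygen to that hydrogen. At the saddle point these reacting atoms form a ring of six atoms. Three bond changes belong to the hydrogen and the leaving oxygen: H6-C6 breaks, H6-O8 forms and C7-O1 breaks. Two bonds rise to double bonds, C6-C7 and O1-C2, and C2-O8 drops to a single bond.

On the right stand two molecules. One is acetic acid `C[C:2](=[O:1])[OH:8]`, with the former H6 on O8 and O1 as its carbonyl oxygen. The other is the alkene `[CH2:6]=[CH:7]c1ccc(C)cc1`, in which C6 now bears two hydrogens and C7 bears one hydrogen and the ring.

Counted from the reactant at its lowest located minimum: electronic energies, gas phase, geometries from B3LYP-D3(BJ)/def2-SVP throughout. This step's barrier is 51.3 kcal/mol at M06-2X/def2-TZVP and 48.7 kcal/mol at ωB97M-V/def2-TZVP: it moves by -2.6 kcal/mol. Over 202 steps of the class, computed alike, that change has a median of -2.5 kcal/mol; its middle eight tenths run from -2.8 kcal/mol to -1.6 kcal/mol: this step lies inside that span. A next step of this class computed alike: its barrier at M06-2X/def2-TZVP plus the class's median, give or take 0.9 kcal/mol, is what to expect at ωB97M-V/def2-TZVP: it held in eight of ten or more of these steps. On this step itself 51.3 kcal/mol with the median added gives 48.8 kcal/mol, 0.1 kcal/mol from the 48.7 kcal/mol at ωB97M-V/def2-TZVP: within that allowance; taken as it is, the barrier at M06-2X/def2-TZVP misses that at ωB97M-V/def2-TZVP by 2.6 kcal/mol; this step is one of the 202 steps counted.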